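`C/[CH:9]=[N+:5](/C)[O-:7].C/[CH:4]=[CH:6]/[N+](=O)[O-]`

Let us begin with the ring of five atoms in which the bonds change: C9, N5 and O7 from one partner, C4 and C6 from the other, as drawn in `C/[CH:9]=[N+:5](/C)[O-:7].C/[CH:4]=[CH:6]/[N+](=O)[O-]>>C[C@@H:9]1[N:5](C)[O:7][C@H:4](C)[C@H:6]1[N+](=O)[O-]`. N5 carries the positive charge and O7 the negative one. C9, N5 and C4 each carry a methyl group, and the nitro group stands on C6. Two bonds form, C9-C6 and O7-C4. C9-N5 drops to a single bond, and C6-C4 drops to a single bond. The transition state in the calculation is endo, with nitro as the reference group. The step drawn here, read from left to right, is a 1,3-dipolar cycloaddition of a nitrone to an alkene.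

Now we ask how high the barrier of this one saddle point is. In which kind of energy do we quote it? And from which starting point do we count? We fix a convention: what follows is electronic energy at ωB97M-V/def2-TZVP on geometries from B3LYP-D3(BJ)/def2-SVP in the gas phase, with each barrier counted from the separated molecules, wherever nothing else is named. On that footing the calculation gives a barrier of 6.3 kcal/mol above the separated molecules, in electronic energy at ωB97M-V/def2-TZVP//B3LYP-D3(BJ)/def2-SVP in the gas phase.

Let us walk through the kinds of energy in turn. Zero-point energy is the vibrational energy that a molecule keeps even in the lowest level of each of its modes. With that term included, we stand at a barrier of 8.3 kcal/mol above the separated molecules, in electronic energy with zero-point energy at ωB97M-V/def2-TZVP//B3LYP-D3(BJ)/def2-SVP in the gas phase. Enthalpy is the next kind, and there we have a barrier of 7.4 kcal/mol above the separated molecules, in enthalpy at ωB97M-V/def2-TZVP//B3LYP-D3(BJ)/def2-SVP in the gas phase. Then comes free energy, where the saddle point stands at a barrier of 22.0 kcal/mol above the separated molecules, in free energy (harmonic, 1 atm) at ωB97M-V/def2-TZVP//B3LYP-D3(BJ)/def2-SVP in the gas phase. The treatment of the low modes is our next choice, and it brings us to a barrier of 22.3 kcal/mol above the separated molecules, in free energy (low modes after Grimme, 1 atm) at ωB97M-V/def2-TZVP//B3LYP-D3(BJ)/def2-SVP in the gas phase. The standard state remains. Changing it, we arrive at a barrier of 20.1 kcal/mol above the separated molecules, in free energy (harmonic, 1 M) at ωB97M-V/def2-TZVP//B3LYP-D3(BJ)/def2-SVP in the gas phase. With the low modes treated as before, the same standard state gives a barrier of 20.4 kcal/mol above the separated molecules, in free energy (low modes after Grimme, 1 M) at ωB97M-V/def2-TZVP//B3LYP-D3(BJ)/def2-SVP in the gas phase.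

So far every count has started from the separated molecules. The two partners also form a complex, the minimum at the reactant end of the path, and that gives us a second place to begin. Going back to the bare electronic energy, we find a barrier of 14.9 kcal/mol above the complex of the two partners, in electronic energy at ωB97M-V/def2-TZVP//B3LYP-D3(BJ)/def2-SVP in the gas phase. For the free energy, the calculation has a barrier of 18.7 kcal/mol above the complex of the two partners, in free energy (harmonic, 1 M) at ωB97M-V/def2-TZVP//B3LYP-D3(BJ)/def2-SVP in the gas phase.

How far apart do the two zeros lie? Counted from the complex of the two partners the barrier in electronic energy at B3LYP-D3(BJ)/def2-SVP in the gas phase is 11.6 kcal/mol higher than counted from the separated molecules. The depth of the complex is no sharp number here: in a double-zeta basis close partners borrow each other's basis functions, and that lowers both the complex and the transition state by a few kcal/mol against the separated molecules.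

Where does the step lead once the ring has closed? We find a reaction energy that comes to -24.6 kcal/mol between the minima at the two ends of the path, in electronic energy at ωB97M-V/def2-TZVP//B3LYP-D3(BJ)/def2-SVP in the gas phase. We also have a reaction energy that comes to -17.8 kcal/mol between the minima at the two ends of the path, in electronic energy at B3LYP-D3(BJ)/def2-SVP in the gas phase.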